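`C/[N:2]=[N+:7](\C)[N-:9]C(=O)C(F)(F)F.CC(=O)O[CH:8]=[CH2:6]>>CC(=O)O[C@H:8]1[N:9](C(=O)C(F)(F)F)[N:7](C)[N:2](C)[CH2:6]1`

`CC(=O)[N-:9]/[N+:7](C)=[N:2]/C.CC(=O)O[CH:8]=[CH2:6]>>CC(=O)O[C@H:8]1[N:9](C(C)=O)[N:7](C)[N:2](C)[CH2:6]1`

As drawn, from left to right, either reaction is a 1,3-dipolar cycloaddition of an azimine to an alkene.

The trifluoroacetyl member and the acetyl member share the alkene, vinyl acetate, and the chain of three nitrogens in the azimine. In the alkene, C6 is the methylene end and C8 is the carbon that carries the acetoxy group. In the azimine, N2 is double-bonded to N7 and carries a methyl group. N7 carries a second methyl group and the formal plus charge. N9 is single-bonded to N7 and carries the formal minus charge.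

Both reactions join the two ends of that chain to the two alkene carbons: N2-C6 forms and N9-C8 forms. In the same reaction, N2-N7 drops to a single bond and C6-C8 drops to a single bond. No drawn bond breaks, and nothing leaves.

The one change is the group on N9. The trifluoroacetyl member has a carbonyl there bearing a trifluoromethyl group; the acetyl member has a carbonyl there bearing a methyl group. The carbonyl carbon is bonded directly to N9, an atom at one end of a new bond, and the part that differs sits on that carbonyl carbon.

Each product is a saturated ring of five atoms, running N2, N7, N9, C8, C6, with no formal charges. N2 and N7 keep their methyl groups, C8 keeps its acetoxy group, and N9 keeps its trifluoroacetyl or acetyl group.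

The barriers are told in electronic energy, in the gas phase; two barriers that lie 1.0 kcal/mol or less apart count as too close to call; either member's barrier starts from the separated molecules; each structure is the one optimised at B3LYP-D3(BJ)/def2-SVP, whatever the level of its energy.

The barriers at B3LYP-D3(BJ)/def2-SVP are 6.1 kcal/mol for the trifluoroacetyl member and 6.1 kcal/mol for the acetyl member, alike to the tenth and so too close to call.

For the trifluoroacetyl member the barrier at B3LYP-D3(BJ)/def2-TZVP is 14.0 kcal/mol, for the acetyl member it is 11.7 kcal/mol; the acetyl member's is the lower by 2.3 kcal/mol.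

Between B3LYP-D3(BJ)/def2-SVP and B3LYP-D3(BJ)/def2-TZVP the two barriers move by +7.9 kcal/mol (the trifluoroacetyl member) and +5.6 kcal/mol (the acetyl member); the acetyl member's barrier less the trifluoroacetyl member's makes a gap of 0.0 kcal/mol before the change and of -2.3 kcal/mol after, a move of 2.3 kcal/mol.

For the 189 pairs counted in this class, which 162 reactions make up, a barrier's move has a median size of 6.3 kcal/mol, a gap's move one of 0.7 kcal/mol, and eight of ten gaps move by no more than 1.3 kcal/mol; where the gap is called at B3LYP-D3(BJ)/def2-SVP, in 117 pairs, the order holds at B3LYP-D3(BJ)/def2-TZVP in 86, turns in none and is too close to call in 31; the count holds this pair too.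

If a further pair of this class is in question, take the gap at B3LYP-D3(BJ)/def2-SVP as the estimate of the gap at B3LYP-D3(BJ)/def2-TZVP, usually to within 1.3 kcal/mol; the barriers themselves move at least twice as far: 6.3 kcal/mol in the median against 0.7 kcal/mol; these numbers leave aside how near either level comes to the truth.

With 2.3 kcal/mol, the move of this pair's gap lies beyond the 1.3 kcal/mol that eight of ten keep; the order of the two is too close to call at B3LYP-D3(BJ)/def2-SVP and called at B3LYP-D3(BJ)/def2-TZVP, with the acetyl member the lower.

How often such an estimate holds was counted on some computed cases of the class; for further cases it may hold less often.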